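What sits on or next to the reacting atoms can be read from the drawing alone: `COC(OC)[C:6](=[O:5])[CH:8]=[C:2]=[O:3].C[C:4]#[CH:10]>>COC(OC)[c:6]1[o:5][c:4](C)[cH:10][c:2](=[O:3])[cH:8]1`.

What does the left-hand molecule carry? The alpha-oxoketene `COC(OC)[C:6](=[O:5])[CH:8]=[C:2]=[O:3]` is an open chain of atoms. At one end stands O5, double-bonded to C6. C6 bears a dimethoxymethyl group, a carbon with two methoxy groups and one hydrogen, and it is singly bonded to C8. C8 carries one hydrogen and is double-bonded to C2, and C2 is double-bonded to O3. The reacting atoms of this partner are thus O5 at one end of the chain O5, C6, C8, C2 and C2 at the other. C2 bears nothing except O3 and C8.

What does its partner carry? The alkyne `[CH:10]#[C:4]C` has a triple bond between C4 and C10. C4 bears a methyl group, and C10, the terminal carbon, bears one hydrogen.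

The step drawn here, read from left to right, is a [4+2] cycloaddition of an alpha-oxoketene with an alkyne to a 4H-pyran-4-one.

Which atoms end up joined? The product `COC(OC)[c:6]1[cH:8][c:2](=[O:3])[cH:10][c:4](C)[o:5]1` has a six-membered ring, running O5, C4, C10, C2, C8, C6 and back to O5. The methyl-bearing carbon of the alkyne is now bonded to the oxygen, and the hydrogen-bearing carbon to the ketene carbon. Two bonds form: O5-C4 and C2-C10. No bond breaks as drawn.

What happens to the bonds already there? Each of the remaining changes lies inside the new ring. O5-C6 drops to a single bond. C8-C2 drops to a single bond. C6-C8 rises to a double bond. C4-C10 goes from a triple bond to a double bond.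

Where do the groups stand in the product? The dimethoxymethyl group stays on C6 and the methyl group stays on C4, and these two carbons are the ring neighbours of O5. O3 remains on C2 as a carbonyl oxygen, and the ring neighbours of C2 are C8 and C10, each still carrying its one hydrogen.

A bond's progress is the share made of its change in Wiberg bond order from end to end of the path; the energies, electronic, in the gas phase, at B3LYP-D3(BJ)/def2-SVP, count from the complex of the two partners.

The step has a barrier of 18.8 kcal/mol and a reaction energy of -56.7 kcal/mol.

At the saddle point O5-C4 measures 2.30 Å (bond order 0.14) and C2-C10 measures 2.02 Å (bond order 0.37).

At the saddle point the two forming bonds have come 24% of their way on the mean; its class, 286 steps computed alike, has a median of 24%, with eight of ten from 15% to 27%: this step lies inside that span.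

Of these steps the half with a reaction energy of -58.4 kcal/mol or under has its saddle points at a median of 23%, the other half at 25%: in this class the bonds have come less far at the saddle points of the more downhill steps; this step is of the less downhill half.

Its class beside two others computed alike, in the order of their median reaction energies; each gives that median and the median of how far the bonds have come at the saddle points: this step's class, 286 steps: -58.4 kcal/mol, 24%; a concerted [3,3] rearrangement of an O-allylic thiono compound to the S-allylic thiolo compound, 61 steps: -10.7 kcal/mol, 43%; a sulfoxide syn elimination, 67 steps: +1.4 kcal/mol, 50%.

In 0 of every 100 steps of this step's class the bond that stands in O5-C4's place is further along at the saddle point than the one in C2-C10's, in 66 the other way round; in 34 the two are level or no call can be made; in this step C2-C10 is the further along.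

On a next step of this step's class allow for 9 points to either side of the class's median: eight of ten or more of its steps lie within that; less far the more downhill that next step is. At the more reliable ωB97M-V/def2-TZVP the median reaction energy for the sulfoxide syn elimination would be about +10 kcal/mol in place of +1.4 kcal/mol.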